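Question: what happens along the path of `CC(C)[N+:3](=[CH2:8])[B-:1](F)(F)[CH2:7]/[CH:2]=[CH:4]/C>>CC(C)[N:3]([CH2:8][C@H:4](C)[CH:2]=[CH2:7])[B:1](F)F`, and how high is the barrier on the way?

The ring in which the bonds change holds six atoms: B1, C7, C2, C4, C8 and N3. Going round it from boron, B1 is joined to C7, C7 to C2, C2 to C4 by a double bond, and N3 to B1, while N3 carries C8 through a double bond. The one gap in the ring as drawn lies between C4 and C8. The drawn reactant bears a positive formal charge on N3 and a negative formal charge on B1. Outside the ring, B1 holds two fluorine atoms, N3 holds an isopropyl group and C4 holds a methyl group.

The step drawn here, read from left to right, is a transfer of the allyl group from boron to the imine carbon within the adduct of an allylborane with an imine, over a ring of six, giving an aminoborane.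

On the product side, B1 keeps N3 and its two fluorine atoms, and both formal charges are gone. C4 now carries C8, C2, its methyl group and a hydrogen, and C7 is a terminal methylene. Comparing the two sides, C4-C8 forms and C7-B1 breaks. C2-C7 rises to a double bond. C4-C2 drops to a single bond, and so does N3-C8.

What follows is electronic energy at B3LYP-D3(BJ)/def2-SVP in the gas phase, with each barrier counted from the minimum at the reactant end of the path, wherever nothing else is named. For the bonds, bond orders are Wiberg bond orders in the IAO basis.

How do C4-C8 and C7-B1 stand on the climb? 26% of the way along the stretch of the path in which the bonds change, the electronic energy at B3LYP-D3(BJ)/def2-SVP in the gas phase lies 8.4 kcal/mol above the minimum at the reactant end of the path; C4-C8 measures 2.38 Å (bond order 0.16), C7-B1 measures 1.74 Å (0.74).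

Where on that stretch does the transition state lie? The transition state is reached at 46% of the stretch of the path in which the bonds change.

How high does it stand? The computed climb comes out as a barrier of 12.9 kcal/mol at B3LYP-D3(BJ)/def2-SVP in the gas phase, in electronic energy, above the minimum at the reactant end of the path; beside it stands a barrier of 17.1 kcal/mol at ωB97M-V/def2-TZVP//B3LYP-D3(BJ)/def2-SVP in the gas phase, in electronic energy, above the minimum at the reactant end of the path.

How far have C4-C8 and C7-B1 changed in bond order at the transition state? At the transition state the two forming and breaking bonds stand, on average, at 44% of their change in bond order; under 40% counts as early and over 60% as late, so it is central; the per cent of the stretch measures something else, the place on the way.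

The ring at this saddle point is a boat: its six atoms lie roughly as in the boat form of cyclohexane. The path runs in one stage.

How do C4-C8 and C7-B1 stand on the descent from the transition state? 98% of the way along the stretch of the path in which the bonds change, the electronic energy at B3LYP-D3(BJ)/def2-SVP in the gas phase lies 10.7 kcal/mol below the minimum at the reactant end of the path; C4-C8 measures 1.60 Å (bond order 0.93), C7-B1 measures 2.59 Å (0.05).

The path goes on beyond the point at 98% of that stretch: the energy there is still 11.1 kcal/mol above the minimum at the product end of the path. The step has a -21.8 kcal/mol reaction energy at B3LYP-D3(BJ)/def2-SVP in the gas phase, in electronic energy, between the minima at the two ends of the path.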